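`C=CC[N+:3](=[CH2:6])[O-:5].CCO[C:7]#[CH:1]>>C=CC[N:3]1[CH2:6][C:7](OCC)=[CH:1][O:5]1`

`C=CC[N+:3](=[CH2:6])[O-:5].C[C:7]#[CH:1]>>C=CC[N:3]1[CH2:6][C:7](C)=[CH:1][O:5]1`

The pair shown is made of two reactions of a single class: from left to right as drawn, a 1,3-dipolar cycloaddition of a nitrone to an alkyne each time.

The single change between the two reactions stands on C7: the ethoxy member carries an ethoxy group there, bonded through its oxygen, and the methyl member carries a methyl group. On the left-hand side of each reaction stand two separate molecules. One is shared by both members: a nitrone whose N3 bears an allyl group, a double bond to the methylene carbon C6 and a single bond to O5, with a formal positive charge on N3 and a formal negative charge on O5. The other is a terminal alkyne, with a triple bond C7-C1 and a hydrogen on C1. On the right-hand side of each reaction stands one neutral molecule, built around a five-membered ring of N3, C6, C7, C1 and O5. It has two bonds that the left-hand side lacks: C6-C7 and O5-C1. The double bond C6-N3 drops to a single bond, and the triple bond C7-C1 drops to a double bond. In both members the changed group sits directly on C7, an atom whose bonds change: on the left-hand side C7 is an alkyne carbon, and on the right-hand side it is a ring carbon bonded to C6 and double-bonded to C1.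

Right-hand side less left-hand side, taken between the separate, relaxed molecules of the two sides: that is either member's reaction energy; the structures of reactants and products were optimised once, in the gas phase, and both media use them; what is compared throughout is the electronic reaction energy at B3LYP-D3(BJ)/def2-SVP; a difference of 1.0 kcal/mol or less is too close to call; above that, the lower reaction energy is the more negative or less positive one.

In the gas phase the ethoxy member shows a reaction energy of -54.2 kcal/mol, the methyl member one of -49.0 kcal/mol; the two differ by 5.2 kcal/mol, with the ethoxy member the lower.

The reaction energies in a conductor-like polarizable continuum model of acetonitrile are -49.1 kcal/mol (the ethoxy member) and -43.8 kcal/mol (the methyl member); the difference comes to 5.3 kcal/mol, and the lower value belongs to the ethoxy member.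

Subtracting the ethoxy member's reaction energy from the methyl member's gives the energy of a formal exchange: the methyl member's reaction forwards, the ethoxy member's backwards.

The ethoxy member's reaction energy shifts by +5.1 kcal/mol between the gas phase and the conductor-like model of acetonitrile; the methyl member's shifts by +5.2 kcal/mol; the difference reads +5.2 kcal/mol in the gas phase and +5.3 kcal/mol in the conductor-like model of acetonitrile and so changes by 0.1 kcal/mol.

From 307 reactions of this class 301 pairs were formed and counted: a pair's difference changes by a median of 0.4 kcal/mol, against 5.4 kcal/mol for a reaction energy alone, both as sizes; in eight pairs out of ten the change is 1.0 kcal/mol or less; a lower member is named in the gas phase in 193 pairs; in the conductor-like model of acetonitrile that member stays lower in 174, gives way in none, and the call is too close in 19; that count includes this pair.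

For one more pair from the class, the difference in the conductor-like model of acetonitrile can be put equal to the one in the gas phase, a rule that is off by 1.0 kcal/mol or less eight times out of ten; the lower member stays the lower in 174 of 193 pairs that can be ranked; the 0.4 kcal/mol of a difference compares with 5.4 kcal/mol for a reaction energy on its own: at least double; whether the continuum model is right in itself, these counts do not say.

The rule, applied to this pair, misses by 0.1 kcal/mol, within the 1.0 kcal/mol allowed; in the gas phase as in the conductor-like model of acetonitrile, the lower reaction energy belongs to the ethoxy member.

How often such an estimate holds was counted on some computed cases of the class; for further cases it may hold less often.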